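Start with what the forecaster could see, and what it could not. It had the structures, the bonds that change, the level and the medium, and it saw no number of the calculation. Here is the step it looked at, and you can look at it the same way: `CC[N+:4](=[CH2:5])[O-:6].C[C:8](C)=[CH:3]OC(F)(F)F>>CC[N:4]1[CH2:5][C@H:3](OC(F)(F)F)[C:8](C)(C)[O:6]1`. The step drawn here, read from left to right, is a 1,3-dipolar cycloaddition of a nitrone to an alkene. Partner A is `[CH2:5]=[N+:4]([O-:6])CC`, which bears N4, C5 and O6, and partner B is `C[C:8](C)=[CH:3]OC(F)(F)F`, which bears C3 and C8.

Which atoms get joined? Read the product from the drawing: C5 bonds to C3, O6 bonds to C8, and a ring of five atoms closes, running N4, C5, C3, C8, O6. C3 keeps the trifluoromethoxy group, C8 keeps its two methyl groups, and N4 keeps its ethyl group. As drawn, C5-N4 and C3-C8 each drop to a single bond.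

What can you reason from that alone? The forecaster mistakenly reasoned that the oxygen on C3 would push electron density toward C3 (such an oxygen pushes π density toward the far carbon, C8), and so it expected the C5-C3 contact to develop first. The two methyl groups on C8 should make O6-C8 lag considerably behind. The forecaster expected C5-C3 to be fairly advanced at the transition state, and it expected O6-C8 to be long. It guessed a length for each on those lines. The forecaster concluded from these two bonds that the transition state would be central. The forecaster reasoned that the trifluoromethoxy group would be a weaker donor than an ordinary alkoxy group, and it judged that the alkene would be only moderately activated. It guessed a barrier from there, counted from the complex of the two partners.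

Now to the calculation. What does the saddle point look like? The optimised structure has a single imaginary frequency of 431i cm-1, and along the path the bonds change in one stage. Take the new carbon-carbon contact, where this structure has C5-C3 at 2.12 Å at the transition state. The forecast of 2.15 Å for C5-C3 was 0.03 Å too long, which counts as a hit. The carbon-oxygen contact comes next, and the same saddle point has O6-C8 at 2.16 Å. The forecast of 2.45 Å for O6-C8 was 0.29 Å too long. For scale, the finished ring has C5-C3 at 1.53 Å at the product end of the path and O6-C8 at 1.46 Å.

To follow the bonds you need a yardstick: by bond order is meant the Wiberg bond order in the IAO basis, by charge the IAO charge, at B3LYP-D3(BJ)/def2-SVP. The two new contacts show a C5-C3 bond order of 0.40 at the transition state and an O6-C8 bond order of 0.31. Among the bonds already present in the partners, the same structure shows a C5-N4 bond order of 1.37, a C3-C8 bond order of 1.45 and an N4-O6 bond order of 1.21. What does that come to as progress along the path? C5-C3 has made 41% of its change in bond order, and O6-C8 has made 34% of its change in bond order. On average the two forming bonds stand at 38% of their change in bond order, and the calculation reports a synchronicity of 0.90 at the transition state. The blind forecast that the transition state would be central does not hold: this is an early transition state.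

What do the frontier orbitals of the two molecules look like? For partner A the calculation places the HOMO of partner A at -6.0 eV at B3LYP-D3(BJ)/def2-SVP and the LUMO of partner A at -0.6 eV at B3LYP-D3(BJ)/def2-SVP. Partner B has the HOMO of partner B at -6.8 eV at B3LYP-D3(BJ)/def2-SVP and the LUMO of partner B at 0.2 eV at B3LYP-D3(BJ)/def2-SVP. The gap from the HOMO of partner A to the LUMO of partner B at B3LYP-D3(BJ)/def2-SVP, 6.2 eV, and the gap from the HOMO of partner B to the LUMO of partner A at B3LYP-D3(BJ)/def2-SVP, 6.2 eV, are about the same.

One question remains: how high is the climb? Here the level is M06-2X/def2-TZVP//B3LYP-D3(BJ)/def2-SVP in the gas phase, energies are told in electronic energy and a barrier is measured from the complex of the two partners, save where something else is named. The step as a whole comes with a -26.1 kcal/mol reaction energy in electronic energy between the minima at the two ends of the path at M06-2X/def2-TZVP//B3LYP-D3(BJ)/def2-SVP in the gas phase. For the barrier, one set of structures, the saddle point and the minima on both sides as optimised at B3LYP-D3(BJ)/def2-SVP, gives a barrier in electronic energy above the complex of the two partners in the gas phase of 17.1 kcal/mol at B3LYP-D3(BJ)/def2-SVP, 18.9 kcal/mol at B3LYP/6-31G(d), 15.5 kcal/mol at PBE0-D3(BJ)/def2-SVP, 17.6 kcal/mol at PBE0-D3(BJ)/def2-TZVP and 21.0 kcal/mol at M06-2X/def2-TZVP. The blind forecast of 16.5 kcal/mol for the barrier in electronic energy above the complex of the two partners at M06-2X/def2-TZVP//B3LYP-D3(BJ)/def2-SVP in the gas phase was 4.5 kcal/mol too low.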